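`C/[CH:1]=[N:3]\[C:4](C)(O)[NH:9]C`

Read from the drawing, a methyl group and a hydrogen sit on C1, and a methyl group, a hydroxyl group and a methylamino group sit on C4, in `C/[CH:1]=[N:3]\[C:4](C)(O)[NH:9]C>>C[CH:1](/[N:3]=[C:4](\C)O)[NH:9]C`. A carbon-nitrogen bond forms, a carbon-nitrogen bond breaks, a carbon-nitrogen single bond becomes a double bond and a carbon-nitrogen double bond becomes a single bond: this step and the other members of its class, steps that start from one molecule, taken from a public data set and computed anew, share this pattern of bonds. In the steps of one class the same bonds change and the same ones share an atom; the members have at most 10 non-hydrogen atoms. The reactant is a single open-chain molecule with two carbons, C1 and C4, on either side of N3. N3 has a double bond to C1 and a single bond to C4. It is an imine nitrogen. The nitrogen of the methylamino group is N9, and it bears one hydrogen and one methyl group beside its bond to C4. C4 is bonded to two nitrogens and one oxygen. The C4-N9 bond breaks, and the methylamino group is bound through a new N9-C1 bond. C1-N3 drops to a single bond and C4-N3 rises to a double bond. At the saddle point the reacting atoms C1, N3, C4 and N9 form a ring of four atoms. In the product C1 bears N3 and N9, each by a single bond, beside its methyl group and its hydrogen, and C4 bears a methyl group, a hydroxyl group and the double bond to N3. Electronic energies in the gas phase, barriers from the minimum at the reactant end of the path; both levels on geometries from B3LYP-D3(BJ)/def2-SVP. This step's barrier is 50.8 kcal/mol at B3LYP-D3(BJ)/def2-SVP and 50.5 kcal/mol at ωB97M-V/def2-TZVP: it moves by -0.3 kcal/mol. In its class, 116 steps computed alike, the same change comes to -1.3 kcal/mol in the median and to between -3.4 kcal/mol and +0.4 kcal/mol in eight of ten: this step lies inside that span. A median move of -1.3 kcal/mol is less than the scatter around it: the allowance counts for more than the median; the barrier at ωB97M-V/def2-TZVP of a next step computed alike is estimated by its barrier at B3LYP-D3(BJ)/def2-SVP with the class's median added, give or take 2.1 kcal/mol: in the class itself that held for eight of ten or more of the steps. With nothing added this step's barriers at B3LYP-D3(BJ)/def2-SVP and at ωB97M-V/def2-TZVP lie 0.3 kcal/mol apart; with the median added the sum reads 49.5 kcal/mol and misses by 1.0 kcal/mol: within the allowance; for this one step adding the median widens the miss. This step is one of the 116 steps counted.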